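Start with what is drawn: `COC(=O)C[C:2](=[O:3])[Si:9](C)(C)C>>COC(=O)C[C:2][O:3][Si:9](C)(C)C`. On the left, C2 is a carbonyl carbon. It carries the doubly bonded O3, the trimethylsilyl silicon Si9 and a methylene group, and that methylene bears the methyl ester. On the right, Si9 sits on O3, and C2 keeps two bonds, one to O3 and one to the methylene.

The step drawn here, read from left to right, is a 1,2-shift of silicon from carbon to oxygen in an acylsilane.

Si9-O3 forms, Si9-C2 breaks, and C2-O3 drops to a single bond. What has to be known about that change? Two things: how high the saddle point stands, and where the step ends.

The forecaster pictured silicon bridging C2 and O3 at the saddle point. It reasoned that silicon would tolerate such a hypercoordinate geometry well. The forecaster expected this to keep the barrier from being prohibitive. It thought that the affinity of silicon for oxygen would make up for the loss of the silicon-carbon bond. It also reasoned that a carbene plus a silicon-oxygen bond would fall short of the energy of a carbonyl double bond plus a silicon-carbon bond. The product should therefore lie above the acylsilane.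

Any number needs its terms settled first. The level is ωB97M-V/def2-TZVP//B3LYP-D3(BJ)/def2-SVP in the gas phase and the energies are given in electronic energy, unless something else is named; a barrier is counted from the reactant at its lowest located minimum.

How high, then, is the saddle point? The calculation arrives at a barrier in electronic energy above the reactant at its lowest located minimum at ωB97M-V/def2-TZVP//B3LYP-D3(BJ)/def2-SVP in the gas phase that comes to 32.0 kcal/mol. The blind forecast of 27.0 kcal/mol for the barrier in electronic energy above the reactant at its lowest located minimum at ωB97M-V/def2-TZVP//B3LYP-D3(BJ)/def2-SVP in the gas phase lies 5.0 kcal/mol under the calculated value.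

But counted from where? The path itself starts from a minimum at its reactant end, a starting point of its own. That start gives a barrier in electronic energy above the minimum at the reactant end of the path at ωB97M-V/def2-TZVP//B3LYP-D3(BJ)/def2-SVP in the gas phase that comes to 30.5 kcal/mol.

Next, how much hangs on the method? On the geometries optimised at B3LYP-D3(BJ)/def2-SVP, the saddle point's and those of the minima on both sides, the barrier in electronic energy above the reactant at its lowest located minimum in the gas phase comes to 39.7 kcal/mol at B3LYP-D3(BJ)/def2-SVP, 35.7 kcal/mol at B3LYP/6-31G(d), 35.6 kcal/mol at B3LYP-D3(BJ)/def2-TZVP, 38.9 kcal/mol at PBE0-D3(BJ)/def2-SVP and 32.0 kcal/mol at ωB97M-V/def2-TZVP. Three shifts can be checked against the first entry of that series. In electronic energy in the gas phase, the change from B3LYP-D3(BJ)/def2-SVP to B3LYP/6-31G(d)//B3LYP-D3(BJ)/def2-SVP lowers the barrier, counted from the reactant at its lowest located minimum, by 4.0 kcal/mol. Likewise, in electronic energy in the gas phase, the change from B3LYP-D3(BJ)/def2-SVP to B3LYP-D3(BJ)/def2-TZVP//B3LYP-D3(BJ)/def2-SVP lowers the barrier, counted from the reactant at its lowest located minimum, by 4.1 kcal/mol. In electronic energy in the gas phase, the change from B3LYP-D3(BJ)/def2-SVP to PBE0-D3(BJ)/def2-SVP//B3LYP-D3(BJ)/def2-SVP moves the barrier, counted from the reactant at its lowest located minimum, by 0.8 kcal/mol, which counts as about the same.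

Last comes the medium: does a continuum around the molecule touch the barrier? Going from the gas phase to a conductor-like polarizable continuum model of acetonitrile at B3LYP-D3(BJ)/def2-SVP, in electronic energy, moves the barrier, counted from the reactant at its lowest located minimum, by 0.4 kcal/mol, which counts as about the same. Going from the gas phase to the SMD (solvation model based on density) continuum model of acetonitrile at B3LYP-D3(BJ)/def2-SVP, in electronic energy, moves the barrier, counted from the reactant at its lowest located minimum, by 0.0 kcal/mol, which counts as about the same. The second solvent comes next, with the same two models. Going from the gas phase to a conductor-like polarizable continuum model of toluene at B3LYP-D3(BJ)/def2-SVP, in electronic energy, moves the barrier, counted from the reactant at its lowest located minimum, by 0.2 kcal/mol, which counts as about the same. Going from the gas phase to the SMD (solvation model based on density) continuum model of toluene at B3LYP-D3(BJ)/def2-SVP, in electronic energy, moves the barrier, counted from the reactant at its lowest located minimum, by 0.2 kcal/mol, which counts as about the same.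

Where does the step lead? The step shows a reaction energy in electronic energy between the separate, relaxed molecules of the two sides at ωB97M-V/def2-TZVP//B3LYP-D3(BJ)/def2-SVP in the gas phase that comes to 24.0 kcal/mol. The blind forecast of 6.0 kcal/mol for the reaction energy in electronic energy between the separate, relaxed molecules of the two sides at ωB97M-V/def2-TZVP//B3LYP-D3(BJ)/def2-SVP in the gas phase lies 18.0 kcal/mol under the calculated value. The path shows a reaction energy in electronic energy between the minima at the two ends of the path at ωB97M-V/def2-TZVP//B3LYP-D3(BJ)/def2-SVP in the gas phase that comes to 22.5 kcal/mol. It also carries a reaction energy in electronic energy between the minima at the two ends of the path at B3LYP-D3(BJ)/def2-SVP in the gas phase that comes to 28.8 kcal/mol.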